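Which bonds have to be made and broken in `CS[C:6]([O:9][CH2:5][C:7](F)=[CH2:1])=[S:4]>>CS[C:6](=[O:9])[S:4][CH2:1][C:7](F)=[CH2:5]`, and how high is its barrier?

S4-C1 has to be made and O9-C5 has to be broken. The step drawn here, read from left to right, is a concerted [3,3] rearrangement of an O-allylic thiono compound to the S-allylic thiolo compound. In the reactant C6 carries S4 by a double bond, a methylthio group and O9. From O9 the chain runs through the methylene C5 to C7, which bears fluorine and a double bond to the terminal methylene C1. At the saddle point S4, C6, O9, C5, C7 and C1 form a ring of six atoms, a boat. In the product C6-O9 rises to a double bond and S4-C6 drops to a single bond, leaving C6 a carbonyl carbon with two sulfur atoms; C5-C7 rises to a double bond and C7-C1 drops to a single bond, leaving C5 the terminal methylene and C1 a methylene on S4.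

Barriers from the reactant at its lowest located minimum, in electronic energy, in the gas phase, on geometries optimised at B3LYP-D3(BJ)/def2-SVP. From B3LYP-D3(BJ)/def2-SVP to ωB97M-V/def2-TZVP this step's barrier goes from 28.8 kcal/mol to 34.4 kcal/mol: by +5.6 kcal/mol. The 201 steps of its class computed alike show +5.1 kcal/mol in the median for that change, eight of ten between +4.1 kcal/mol and +5.8 kcal/mol: this step lies inside that span. For a next step of this class computed alike: add the class's median to the barrier at B3LYP-D3(BJ)/def2-SVP and allow for 1.0 kcal/mol: in eight of ten or more of these steps the sum lay that near the barrier at ωB97M-V/def2-TZVP. With nothing added this step's barriers at B3LYP-D3(BJ)/def2-SVP and at ωB97M-V/def2-TZVP lie 5.6 kcal/mol apart; adding the median gives 33.9 kcal/mol and leaves 0.5 kcal/mol: within the allowance. This step is one of the 201 steps counted.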